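The reaction to read is `C1COC(/[CH:4]=[S+:7]/[O-:9])O1.FC(F)(F)[C:6]#[CH:2]>>FC(F)(F)[C:6]1=[CH:2][O:9][S:7][C@H:4]1C1OCCO1`. C4 of the sulfine bears one hydrogen and a five-membered ring with two oxygen atoms, and it is doubly bonded to S7. S7 carries the formal positive charge and O9, bonded to S7, the formal negative charge. On the alkyne, C6 bears the trifluoromethyl group and C2 bears one hydrogen. C4-C6 and O9-C2 form, closing a new ring of the five atoms C4, C6, C2, O9 and S7. C4-S7 drops to a single bond and C6-C2 drops to a double bond. The step drawn here, read from left to right, is a 1,3-dipolar cycloaddition of a sulfine (a thiocarbonyl oxide) to an alkyne.

The forecaster reasoned that the trifluoromethyl group would draw electron density from the alkyne and make it a good partner for the sulfine. Bending the linear alkyne and the sulfine should cost energy on the way to the transition state. The forecaster expected a clearly downhill step because two pi bonds would give way to two single bonds. The forecaster argued that a sulfur-oxygen single bond weaker than a carbon-oxygen bond and the lost delocalization of the sulfine would cost some energy.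

The level is ωB97M-V/def2-TZVP//B3LYP-D3(BJ)/def2-SVP in the gas phase and the energies are given in electronic energy, unless something else is named; a barrier is counted from the separated molecules. The calculation finds a 16.8 kcal/mol barrier in electronic energy above the separated molecules at ωB97M-V/def2-TZVP//B3LYP-D3(BJ)/def2-SVP in the gas phase. On the height of this climb, the blind forecast of 14.0 kcal/mol for the barrier in electronic energy above the separated molecules at ωB97M-V/def2-TZVP//B3LYP-D3(BJ)/def2-SVP in the gas phase was 2.8 kcal/mol too low.

The same saddle point also carries a 22.2 kcal/mol barrier in electronic energy above the complex of the two partners at ωB97M-V/def2-TZVP//B3LYP-D3(BJ)/def2-SVP in the gas phase. Counted from the complex of the two partners the barrier in electronic energy at B3LYP-D3(BJ)/def2-SVP in the gas phase is 8.6 kcal/mol higher than counted from the separated molecules. The depth of the complex is no sharp number here: in a double-zeta basis close partners borrow each other's basis functions, and that lowers both the complex and the transition state by a few kcal/mol against the separated molecules.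

The next variable is the method of the energy. With the saddle point and the minima on both sides kept as optimised at B3LYP-D3(BJ)/def2-SVP, the barrier in electronic energy above the separated molecules in the gas phase comes to 6.0 kcal/mol at B3LYP-D3(BJ)/def2-SVP, 11.5 kcal/mol at M06-2X/6-311+G(d,p), 10.7 kcal/mol at ωB97X-D/def2-SVP, 19.7 kcal/mol at ωB97X-D/def2-TZVP and 16.8 kcal/mol at ωB97M-V/def2-TZVP. A first comparison runs against the level of the geometry: in electronic energy in the gas phase, the change from B3LYP-D3(BJ)/def2-SVP to M06-2X/6-311+G(d,p)//B3LYP-D3(BJ)/def2-SVP raises the barrier, counted from the separated molecules, by 5.4 kcal/mol. The second comparison keeps that reference: in electronic energy in the gas phase, the change from B3LYP-D3(BJ)/def2-SVP to ωB97X-D/def2-SVP//B3LYP-D3(BJ)/def2-SVP raises the barrier, counted from the separated molecules, by 4.7 kcal/mol. The third keeps it as well: in electronic energy in the gas phase, the change from B3LYP-D3(BJ)/def2-SVP to ωB97X-D/def2-TZVP//B3LYP-D3(BJ)/def2-SVP raises the barrier, counted from the separated molecules, by 13.6 kcal/mol.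

Continuum media come last. Going from the gas phase to a conductor-like polarizable continuum model of toluene at B3LYP-D3(BJ)/def2-SVP, in electronic energy, raises the barrier, counted from the separated molecules, by 1.8 kcal/mol, and going from the gas phase to the SMD (solvation model based on density) continuum model of toluene at B3LYP-D3(BJ)/def2-SVP, in electronic energy, raises the barrier, counted from the separated molecules, by 1.3 kcal/mol. The second medium allows the same comparison: going from the gas phase to a conductor-like polarizable continuum model of acetonitrile at B3LYP-D3(BJ)/def2-SVP, in electronic energy, raises the barrier, counted from the separated molecules, by 3.3 kcal/mol, and going from the gas phase to the SMD (solvation model based on density) continuum model of acetonitrile at B3LYP-D3(BJ)/def2-SVP, in electronic energy, raises the barrier, counted from the separated molecules, by 2.4 kcal/mol.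

The step has a reaction energy of -58.6 kcal/mol in electronic energy between the minima at the two ends of the path at ωB97M-V/def2-TZVP//B3LYP-D3(BJ)/def2-SVP in the gas phase. The path has a reaction energy of -69.2 kcal/mol in electronic energy between the minima at the two ends of the path at B3LYP-D3(BJ)/def2-SVP in the gas phase. The calculation has a reaction energy of -64.2 kcal/mol in electronic energy between the separate, relaxed molecules of the two sides at ωB97M-V/def2-TZVP//B3LYP-D3(BJ)/def2-SVP in the gas phase. The blind forecast of -32.0 kcal/mol for the reaction energy in electronic energy between the separate, relaxed molecules of the two sides at ωB97M-V/def2-TZVP//B3LYP-D3(BJ)/def2-SVP in the gas phase was 32.2 kcal/mol too high.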